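`C[C:3](O)=[O:5].N[CH:9]=O`

The forecaster pictured a single four-membered arrangement of C3, O5, H9 and C9 on seeing the two molecules. The structures themselves are quickly read. One molecule is `N[CH:9]=O`, in which C9 carries an amino group, a doubly bonded oxygen and the hydrogen H9. The other is `C[C:3](=[O:5])O`, in which C3 carries a methyl group, a hydroxyl group and the doubly bonded oxygen O5. In the product `C[C:3](O)([OH:5])[C:9](N)=O` the carbon C3 bears two hydroxyl groups, the methyl group and the amide carbon. Two bonds form and one breaks: C3-C9 forms, O5-H9 forms, C9-H9 breaks, and C3-O5 drops to a single bond.

The forecaster reasoned that the migrating hydrogen would have to slide between two atoms of a cramped ring, so that overlap in the ring should be poor. It reasoned that the amino group would donate into its own carbonyl and should leave C9 a reluctant nucleophile. The hydroxyl group on C3 was expected to feed electron density into the acid carbonyl, which should make C3 a weaker electrophile; the forecaster mistakenly thought that this would also make O5 a weaker acceptor of hydrogen, whereas such donation makes O5 more basic. From these points the forecaster concluded that the substituents would do nothing to ease the addition, and that the barrier should be that of a forbidden four-centre hydrogen transfer. At the saddle point the forecaster expected the bond from C9 to H9 to be stretched but still recognisable, and it expected the bond from O5 to H9 to be only partly made. The forecaster judged that the transition state should be central.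

For what follows the two molecules need names: partner A is `N[CH:9]=O`, which bears H9 and C9, and partner B is `C[C:3](=[O:5])O`, which bears C3 and O5. The geometry of the saddle point comes before any energy, and the reacting atoms there form a ring of four atoms. The bond being given up is taken up at its starting value, and the optimised structures show a C9-H9 distance of 1.11 Å at the reactant end of the path and a C9-H9 distance of 2.00 Å at the transition state. For this length, the forecast of 1.40 Å for C9-H9 is 0.60 Å shorter than the calculated value. The hydrogen's new partner is O5, where the computed geometry has an O5-H9 distance of 1.01 Å, to be set beside an O5-H9 distance of 0.97 Å at the product end of the path. The blind forecast of 1.25 Å for O5-H9 at the transition state is 0.24 Å longer than the calculated value. The remaining contact of the ring is the one between the two carbon atoms, and the saddle point shows a C3-C9 distance of 2.68 Å, against a C3-C9 distance of 1.56 Å at the product end of the path.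

Lengths alone do not say how much bonding is present, and a further measure is needed; charges are IAO charges and bond orders are Wiberg bond orders in the IAO basis, at B3LYP-D3(BJ)/def2-SVP. By this measure C9-H9 stands at 83% of its change in bond order at the transition state, and O5-H9 stands at 76% of its change in bond order. For the carbon-carbon contact, C3-C9 stands at 17% of its change in bond order. The sequence along the whole path is told in the same terms: along the path C9-H9 and O5-H9 change together, and along the path C3-C9 lags behind C9-H9. Averaging gives a single figure for the place of the saddle point: on average the three forming and breaking bonds stand at 58% of their change in bond order at the transition state. On the position of the saddle point, the blind forecast that the transition state would be central holds: the transition state is central.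

The question of height remains, and it needs a convention: barriers are counted from the separated molecules; unless something else is named they are given in electronic energy, in the gas phase, at ωB97M-V/def2-TZVP//B3LYP-D3(BJ)/def2-SVP. At the level of the geometry, the cost can be split between the two molecules: the 76.2 kcal/mol of electronic energy to distort partner A, the 17.2 kcal/mol of electronic energy to distort partner B and the electronic interaction energy of -23.1 kcal/mol between them add up to the barrier of 70.3 kcal/mol in electronic energy above the separated molecules at B3LYP-D3(BJ)/def2-SVP in the gas phase. The refined single-point calculation yields a barrier in electronic energy above the separated molecules at ωB97M-V/def2-TZVP//B3LYP-D3(BJ)/def2-SVP in the gas phase that comes to 75.2 kcal/mol. Set against that height, the blind forecast of 62.0 kcal/mol for the barrier in electronic energy above the separated molecules at ωB97M-V/def2-TZVP//B3LYP-D3(BJ)/def2-SVP in the gas phase lies 13.2 kcal/mol under the calculated value.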